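The bonds to be made and broken are read off `C[Si](C)(C)Oc1cc[n:9]cc1.[CH2:3]1[O:2][O:5]1>>C[Si](C)(C)Oc1cc[n+:9]([O-:2])cc1.[CH2:3]=[O:5]`: N9-O2 forms, and O2-O5 and O2-C3 break. As drawn, from left to right, this step is an oxidation of a pyridine at nitrogen to its N-oxide by a dioxirane. The pyridine `C[Si](C)(C)Oc1cc[n:9]cc1` has its ring nitrogen N9 bonded only to two ring carbons, each of which bears one hydrogen. At the ring carbon opposite N9 stands an oxygen that links the ring to a silicon carrying three methyl groups. The dioxirane `[CH2:3]1[O:2][O:5]1` is a three-membered ring of one carbon and two oxygens. Its carbon, C3, bears two hydrogens, and the two oxygens, O2 and O5, are joined to C3 and to each other. Neither reactant carries a formal charge. O2 is the atom transferred: it is the oxygen that passes from the dioxirane to N9. In `C[Si](C)(C)Oc1cc[n+:9]([O-:2])cc1`, N9 now bears O2 as a terminal oxygen, with a formal positive charge on N9 and a formal negative charge on O2. O5, now bonded to C3 alone, completes the second product: O5-C3 rises to a double bond, and `C=O` is formaldehyde. Counted from the separated molecules: electronic energies, gas phase, geometries from B3LYP-D3(BJ)/def2-SVP throughout. Between M06-2X/def2-TZVP and ωB97M-V/def2-TZVP this step's barrier moves by -3.6 kcal/mol: from 22.6 kcal/mol to 19.0 kcal/mol. The moves of 33 steps computed alike in its class have the median -3.4 kcal/mol; the middle eight tenths reach from -3.6 kcal/mol to -3.2 kcal/mol: this step lies at the lower edge of that span. The barrier at ωB97M-V/def2-TZVP of a next step computed alike is estimated by its barrier at M06-2X/def2-TZVP with the class's median added, give or take 0.2 kcal/mol: the sum lay that near in eight of ten or more of the steps counted. With nothing added this step's barrier at M06-2X/def2-TZVP lies 3.6 kcal/mol from the one at ωB97M-V/def2-TZVP; the class's median brings it to 19.2 kcal/mol, which is 0.2 kcal/mol off: within the allowance. This step is not among the 33 steps counted.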